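`CC(=O)c1ccc([C@@H:5]2[CH:3]=[CH:8][CH2:1][O:7][S@@:2]2=O)cc1>>CC(=O)c1ccc(/[CH:5]=[CH:3]\[CH:8]=[CH2:1])cc1.O=[S:2]=[O:7]`

`O=[S@@:2]1[O:7][CH2:1][CH:8]=[CH:3][C@@H:5]1c1c(F)c(F)c(F)c(F)c1F>>O=[S:2]=[O:7].Fc1c(F)c(F)c(/[CH:5]=[CH:3]\[CH:8]=[CH2:1])c(F)c1F`

Each of the two reactions drawn here, read from left to right, is a retro-hetero-Diels-Alder loss of sulfur dioxide from a sultine to a diene.

The single change between the two structures is the group on C5. The 4-acetylphenyl member has a benzene ring there with an acetyl group para to the point of attachment; the pentafluorophenyl member has a benzene ring there with fluorine on each of the other five ring carbons. One account does for the rest. Each reactant is a six-membered ring, read round as C5, C3, C8, C1, O7, S2. C5 carries the aryl group and is bonded to sulfur; C3 and C8 share the ring's double bond; C1 is a methylene between C8 and O7; S2 carries a further oxygen outside the ring, doubly bonded. Two bonds break: C5-S2 and C1-O7. Note the site: the changed group sits directly on C5, an atom of a breaking bond, while the acetyl group or the fluorines stand out on the aryl ring, off the reacting atoms. In the same step C5-C3 rises to a double bond, C8-C1 rises to a double bond, C3-C8 drops to a single bond, and O7-S2 rises to a double bond. Products: sulfur dioxide, holding S2 and O7, and an open-chain diene running C5, C3, C8, C1, with the aryl group on its C5 end and a methylene end at C1.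

Which barrier is the lower is said only for gaps over 1.0 kcal/mol; the geometries come from B3LYP-D3(BJ)/def2-SVP for both levels; either member's barrier starts from the reactant at its lowest located minimum; the kind of energy and the medium stay the same throughout: electronic energy, in the gas phase. The members are compared by their exo transition states, and the endo ones are left out.

The 4-acetylphenyl member comes to a barrier of 22.3 kcal/mol at B3LYP-D3(BJ)/def2-SVP, the pentafluorophenyl member to one of 19.2 kcal/mol; the gap is 3.1 kcal/mol, and the lower barrier is the pentafluorophenyl member's.

The barriers at ωB97M-V/def2-TZVP are 31.7 kcal/mol for the 4-acetylphenyl member and 29.3 kcal/mol for the pentafluorophenyl member; between the two lies a gap of 2.4 kcal/mol, the pentafluorophenyl member being the lower.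

With the change of level the 4-acetylphenyl member's barrier moves by +9.4 kcal/mol and the pentafluorophenyl member's by +10.1 kcal/mol; taken as the pentafluorophenyl member's barrier less the 4-acetylphenyl member's, the gap is -3.1 kcal/mol at B3LYP-D3(BJ)/def2-SVP and -2.4 kcal/mol at ωB97M-V/def2-TZVP, a move of 0.7 kcal/mol.

Over 240 counted pairs, made of 221 reactions of this class, barriers move by 5.6 kcal/mol in the median, gaps by 0.4 kcal/mol, each taken without its sign; in eight of ten pairs the gap moves by 1.2 kcal/mol at most; of the 117 pairs whose gap is called at B3LYP-D3(BJ)/def2-SVP, the order is kept at ωB97M-V/def2-TZVP by 87, turned round by 1 and too close to call for 29; this pair is among those counted.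

As for a further pair of this class, the gap at ωB97M-V/def2-TZVP is usually found within 1.2 kcal/mol of the gap at B3LYP-D3(BJ)/def2-SVP; against a gap's 0.4 kcal/mol, a barrier's own median move is 5.6 kcal/mol: twice as much or more; how true either level is lies outside these numbers.

For this pair the gap's move is 0.7 kcal/mol: within the 1.2 kcal/mol of eight in ten; the pentafluorophenyl member has the lower barrier at B3LYP-D3(BJ)/def2-SVP and at ωB97M-V/def2-TZVP alike: the order holds.

How often such an estimate holds was counted on some computed cases of the class; for further cases it may hold less often.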